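`Cl[C:6]#[N+:5][O-:7].C/[N:8]=[CH:3]/CC(F)(F)F>>C[N:8]1[C:6](Cl)=[N:5][O:7][C@@H:3]1CC(F)(F)F`

`[CH:6]#[N+:5][O-:7].C/[N:8]=[CH:3]/CC(F)(F)F>>C[N:8]1[CH:6]=[N:5][O:7][C@@H:3]1CC(F)(F)F`

Each of the two reactions drawn here, read from left to right, is a 1,3-dipolar cycloaddition of a nitrile oxide to an imine.

Both reactions share one partner, the imine, with a double bond between N8 and C3. N8 carries a methyl group, and C3 carries one hydrogen and a methylene group that ends in a trifluoromethyl group. The other partner in each reaction is a nitrile oxide, a chain of three atoms in which C6 is triply bonded to N5 and N5 is bonded to O7; as drawn, N5 carries a formal positive charge and O7 a formal negative charge. In both members two bonds form, C6-N8 and O7-C3. As drawn, C6-N5 drops to a double bond and N8-C3 drops to a single bond. The one group that is changed is the substituent on C6: a chlorine atom in the chloro member, a hydrogen atom in the hydrogen member. It sits directly on a reacting atom, the carbon that takes on the new bond to N8. Each product is a neutral ring of five atoms, in which N8 keeps its methyl group and C3 keeps its hydrogen and its side chain. C6 of the ring bears chlorine in the chloro member and hydrogen in the hydrogen member.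

All barriers here come from one level, B3LYP-D3(BJ)/def2-SVP, in the gas phase; for either member a barrier is the height above the separated molecules; both kinds of energy are computed on one set of geometries, optimised at B3LYP-D3(BJ)/def2-SVP, with the harmonic frequencies from there; two barriers that lie 1.0 kcal/mol or less apart count as too close to call; for the free energies every molecule counts as an ideal gas at 1 atm and 298.15 K; the free energy, unlike the electronic energy, counts that two separate molecules give up free motion to reach one saddle point.

The chloro member comes to a barrier of 2.9 kcal/mol in electronic energy, the hydrogen member to one of 9.0 kcal/mol; the chloro member's is the lower by 6.1 kcal/mol.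

The barriers in free energy are 16.3 kcal/mol for the chloro member and 20.4 kcal/mol for the hydrogen member: the chloro member has the lower barrier, by 4.1 kcal/mol.

With the change of the kind of energy the chloro member's barrier moves by +13.4 kcal/mol and the hydrogen member's by +11.4 kcal/mol; the gap, the hydrogen member's barrier less the chloro member's, goes from +6.1 kcal/mol to +4.1 kcal/mol: a move of 2.0 kcal/mol.

For the 70 pairs counted in this class, which 61 reactions make up, the sizes of the moves have these medians: 13.1 kcal/mol for a barrier, 0.8 kcal/mol for a gap; for eight of ten gaps the move is 1.5 kcal/mol or less; the order that is called in electronic energy, in 59 pairs, stands in free energy in 46, is turned round in none and is too close to call in 13; the class's count takes in this pair too.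

Should a further pair of this class come up, take the gap in electronic energy as the estimate of the gap in free energy, usually to within 1.5 kcal/mol; a barrier by itself moves by 13.1 kcal/mol in the median, at least twice as far as a gap (0.8 kcal/mol); these numbers leave aside how near the harmonic treatment comes to the truth.

Here the gap moves by 2.0 kcal/mol, which is beyond the allowance of 1.5 kcal/mol; the order of the two holds, with the chloro member the lower in electronic energy as in free energy.

How often such an estimate holds was counted on some computed cases of the class; for further cases it may hold less often.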